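`COC(=O)[N:8]=[N+:7]=[N-:9].COC(OC)[C:4]#[C:3]C`

I start with the bonds that have to be made: N8-C3 and N9-C4, in `COC(=O)[N:8]=[N+:7]=[N-:9].COC(OC)[C:4]#[C:3]C>>COC(=O)[n:8]1[n:7][n:9][c:4](C(OC)OC)[c:3]1C`. Nothing has to break. I read the left side now. The azide `COC(=O)[N:8]=[N+:7]=[N-:9]` has three nitrogens in a row. N8 carries the carbonyl carbon with its methoxy group. N7 stands in the middle and bears the positive formal charge. N9 is the terminal nitrogen and bears the negative formal charge. The alkyne `C[C:3]#[C:4]C(OC)OC` has its triple bond between C3 and C4. C3 carries a methyl group. C4 carries the carbon with the two methoxy groups. I take the pairing as drawn: N8 goes to C3, and N9 goes to C4. The product `COC(=O)[n:8]1[n:7][n:9][c:4](C(OC)OC)[c:3]1C` then holds a ring of five atoms: N8, N7, N9, C4 and C3. N8-N7, N7-N9 and C3-C4 all stay as ring bonds. The carbonyl carbon stays on N8. The methyl group stays on C3. The carbon with the two methoxy groups stays on C4. That settles the atoms, and I commit to them.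

The step drawn here, read from left to right, is a 1,3-dipolar cycloaddition of an azide to an alkyne.

Energies come next, so I fix the terms. Here the level is B3LYP-D3(BJ)/def2-SVP in the gas phase, energies are told in electronic energy and a barrier is measured from the complex of the two partners, save where something else is named. The path runs in one stage. The bond orders are of Wiberg's kind, in the IAO basis.

I look at N8 facing C3, and at N9 facing C4. What do N8-C3 and N9-C4 measure on the way up? Once 25% of the stretch of the path in which the bonds change lies behind, the electronic energy at B3LYP-D3(BJ)/def2-SVP in the gas phase has come to 23.4 kcal/mol above the complex of the two partners; N8-C3 measures 2.31 Å (bond order 0.18), N9-C4 measures 2.18 Å (0.26).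

Now I want the top of the path. Where does the transition state lie? The transition state is reached at 30% of the stretch of the path in which the bonds change. Is it early or late? Early or late is judged here by the bond orders: on average the two forming bonds have come 22% of their way at the transition state (early under 40%, late over 60%), which makes it early; the place on the way, in per cent of the stretch, is a second measure. How high is the barrier? The transition state stands at a 23.6 kcal/mol barrier in electronic energy above the complex of the two partners at B3LYP-D3(BJ)/def2-SVP in the gas phase. Right beside it comes a 26.5 kcal/mol barrier in electronic energy above the complex of the two partners at ωB97M-V/def2-TZVP//B3LYP-D3(BJ)/def2-SVP in the gas phase.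

I go on past the top and look again at N8-C3 and N9-C4. What do the two measure on the far side? Once 73% of the stretch of the path in which the bonds change lies behind, the electronic energy at B3LYP-D3(BJ)/def2-SVP in the gas phase has come to 4.0 kcal/mol below the complex of the two partners; N8-C3 measures 1.84 Å (bond order 0.77), N9-C4 measures 1.52 Å (1.01).

From the point at 73% of that stretch the energy has 53.4 kcal/mol yet to fall to the minimum at the product end of the path. The whole step has a reaction energy that comes to -57.4 kcal/mol in electronic energy between the minima at the two ends of the path at B3LYP-D3(BJ)/def2-SVP in the gas phase.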